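The reactant `[CH3:6][c:5]1[cH:2][nH][n:1][n:8]1` is a five-membered ring of three nitrogen atoms and two carbon atoms. The ring carbon C5 carries a methyl group, whose carbon is C6 and one of whose hydrogen atoms is H6. On one side C5 is joined to the ring nitrogen N8, which bears no hydrogen, and on the other side to the ring carbon C2, which bears one. N8 is in turn joined to N1, and the third nitrogen carries the ring's own hydrogen. In the product `[CH2:6]=[C:5]1[CH+:2]N[N-:1][NH:8]1` the former H6 sits on N8, C6 has become a methylene end, and the drawing places a positive formal charge on C2 and a negative one on N1. The labelled equation is `[nH]1[n:1][n:8][c:5]([CH3:6])[cH:2]1>>N1[N-:1][NH:8][C:5](=[CH2:6])[CH+:2]1`. Read off these drawings, C6-H6 breaks, N8-H6 forms, and C6-C5 rises to a double bond. The hydrogen thus travels from one neighbour of C5 to the other.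

From the structures alone, the forecaster reasoned that a hydrogen crossing from C6 to N8 over C5 would have to pass through a cramped four-membered arrangement with poorly aligned partial bonds. It reasoned that the methyl hydrogen has nothing nearby to loosen it except the ring, so that its removal should be costly. The forecaster argued that the ring would give up its cyclic stabilisation and take on separated charges, so that the product should lie high in energy. A high barrier was therefore expected. The forecaster inferred that the transition state should be late, since the product was expected to lie so high. It thought that C6-H6 would change before N8-H6, since the hydrogen would have to be pulled off carbon before it could bind to the more distant nitrogen. The forecaster pictured a single motion of one hydrogen with the ring relaxing along, so the path should run in one stage.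

Two conventions come before the numbers. For the energies, what follows is electronic energy at B3LYP-D3(BJ)/def2-SVP in the gas phase wherever nothing else is named, with each barrier counted from the minimum at the reactant end of the path. For the bonds, bond orders are Wiberg bond orders in the IAO basis.

The place to look at the reactant end of the path is the position of H6 between its two partners: 2% into the stretch of the path in which the bonds change, the electronic energy at B3LYP-D3(BJ)/def2-SVP in the gas phase stands at 22.3 kcal/mol above the minimum at the reactant end of the path; N8-H6 is 1.81 Å long (bond order 0.05), C6-H6 is 1.14 Å long (0.89). The next thing to ask is how high the path goes. At its top the calculation finds a barrier of 81.9 kcal/mol in electronic energy above the minimum at the reactant end of the path at B3LYP-D3(BJ)/def2-SVP in the gas phase. A single-point energy on the same geometries yields a barrier of 83.7 kcal/mol in electronic energy above the minimum at the reactant end of the path at ωB97M-V/def2-TZVP//B3LYP-D3(BJ)/def2-SVP in the gas phase. On the height, the blind forecast of 60.0 kcal/mol for the barrier in electronic energy above the minimum at the reactant end of the path at B3LYP-D3(BJ)/def2-SVP in the gas phase came out 21.9 kcal/mol too low.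

Where on the path does this top lie? The transition state lies at 60% of the stretch of the path in which the bonds change. The blind forecast that the transition state would be late holds: judged by how far the bond changes have come, the transition state is late. As for the sequence of the two bonds to H6, the forecast that C6-H6 would change before N8-H6 along the path stays open: the calculation does not settle it. Concerning the shape of the path, the forecast that the path would run in one stage holds: along the path the bonds change in one stage.

What remains is to find H6 at the product end, again by its distances to N8 and C6: 98% into the stretch of the path in which the bonds change, the electronic energy at B3LYP-D3(BJ)/def2-SVP in the gas phase stands at 70.4 kcal/mol above the minimum at the reactant end of the path; N8-H6 is 1.03 Å long (bond order 0.83), C6-H6 is 2.31 Å long (0.04).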